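The bonds to be made and broken are named by the atom labels of the reaction `[C-:7]#[O+:5].N[N:3](O)[CH:1]=O>>N[N:3](O)[C:7](=[O:5])[CH:1]=O`. The steps classed with this one are steps that start from two molecules, taken from a public data set and computed anew; they share one pattern of bonds with it: a carbon-carbon bond forms, a carbon-nitrogen bond forms, a carbon-nitrogen bond breaks and a carbon-oxygen triple bond becomes a double bond. The sorting looks at the changing bonds and at which of them share an atom, at nothing beyond in the molecules; the members hold up to 10 non-hydrogen atoms. C7-C1 and N3-C7 are the two bonds that form, N3-C1 is the one bond that breaks, and C7-O5 drops to a double bond. One reactant is carbon monoxide, drawn with a triple bond between C7 and O5, a formal negative charge on C7 and a formal positive charge on O5. The other reactant has a central nitrogen, N3, with three single bonds: one to an amino group, one to a hydroxy group and one to C1, the carbon of a formyl group. C1 bears one hydrogen and a doubly bonded oxygen that carries no label. C7 enters between N3 and C1, which are neighbours in this reactant. At the saddle point, three of the four labelled atoms, C7, C1 and N3, form a ring, and O5 lies outside it. In the product, C7 is an uncharged carbonyl carbon bearing N3, C1 and a doubly bonded O5, and the two carbonyl carbons C7 and C1 are directly bonded to each other. Electronic energies in the gas phase, barriers from the separated molecules; both levels on geometries from B3LYP-D3(BJ)/def2-SVP. The barrier of this step: 48.6 kcal/mol at B3LYP-D3(BJ)/def2-SVP; 55.8 kcal/mol at ωB97M-V/def2-TZVP; the move, +7.2 kcal/mol. Over 68 steps of the class, computed alike, that change has a median of +8.7 kcal/mol; its middle eight tenths run from +6.4 kcal/mol to +11.5 kcal/mol: this step lies inside that span. For a next step computed alike expect the barrier at ωB97M-V/def2-TZVP within 2.8 kcal/mol of its barrier at B3LYP-D3(BJ)/def2-SVP plus the class's median: the sum lay that near in eight of ten or more of the steps counted. This step itself: 48.6 kcal/mol at B3LYP-D3(BJ)/def2-SVP against 55.8 kcal/mol at ωB97M-V/def2-TZVP, 7.2 kcal/mol apart; with the median added 57.3 kcal/mol, 1.5 kcal/mol apart: within the allowance. This step belongs to the 68 steps counted.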